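A: Every atom keeps its bonds from start to end, the stereocentre stays as it is, and both ends are drawn alike. `c1ccc(c(c1Cl)-n1c2cc(C3CCN([C@@H](C(O)=O)C)CC3)[cH:1][c:10]([c:4]2[cH:7]cc1=O)-[c:3]1[cH:8]cc(c[c:5]1[Cl:9])F)Cl`

B: Which bond carries the motion?

A: C3-C10. At C3 sits a phenyl ring with a chlorine and a fluorine on it, the fluorine straight across the ring from C3. C10 belongs to the carbocyclic half of a quinolinone core.

The motion is the passage of two linked aromatic rings through a common plane.

B: What else hangs on that core?

A: The ring nitrogen carries a phenyl group with a chlorine on each flank of its attachment point. The carbocyclic half also carries a piperidine ring, joined through its far carbon, and the piperidine nitrogen holds a carbon bearing a methyl group and a carboxylic acid. All of that stays well away from the axis.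

B: Where do the geometries and energies come from?

A: Both energies and geometries come from a neural network potential, OrbMol v2.

B: Then look at the neighbours. What flanks the axis?

A: Of the four atoms beside the axis, C5 bears a chlorine, C8 bears a hydrogen, C4 belongs to a fused ring and C1 bears a hydrogen.

B: And who has to pass whom on the way through?

A: Going through the plane brings C5 past C1 and C8 past C4.

B: The drawing leaves the rest open. How far do the rings swing?

A: The angle between the two ring planes goes from about 70° in the first minimum to 12° at the saddle and to about 70° in the second minimum. The torsion angle C5-C3-C10-C4 is 165° at the saddle point.

B: How tight do the two edges get?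

A: At the saddle point, where C5 meets C1, Cl9···H1 is down to 2.26 Å. On the edge where C8 faces C4, the closest contact at the transition state is H8···H7 at 1.67 Å.

B: Does the framework around the axis give way at all?

A: C3-C10 runs from 1.49 Å in the first minimum to 1.51 Å at the saddle point and to 1.49 Å in the second minimum. The angle C8-C3-C10 is 120° in the first minimum, 121° in the transition state and 120° in the second minimum.

B: Was every route through the plane followed?

A: A second flat form, C5 beside C4, was left out.

B: What stands behind the energies?

A: The potential was fitted to ωB97M-V/def2-TZVPD.

B: How tall is the climb, then?

A: Barriers start from the first minimum, as gas-phase electronic energy. The turn costs a 22.9 kcal/mol barrier. The path was followed from one initial conformer.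

B: And how do the two ends compare?

A: The end minus the start comes to 0.1 kcal/mol, and the two count as level.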